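We write the step on the board: `COC(=O)[C:1]1=[CH:3][C@H:7]2C[C@@](C)(SC)[C@@H:9]1[O:4][C:6]2=O>>COC(=O)[C:1]1=[CH:9][C@](C)(SC)C[CH:7]=[CH:3]1.O=[C:6]=[O:4]`.

We start where the forecaster started. The forecaster thought of the lactone bridge leaving as carbon dioxide, and it expected the two breaking bonds to go in one concerted event. As drawn, from left to right, this step is a retro-Diels-Alder loss of carbon dioxide from the bicyclic adduct of a 2-pyrone and an alkene.

Let us read the drawing slowly. The ester group stands on C1, and C1 carries a double bond to C3. The six-membered carbocycle runs through C1, C3, C7, a methylene, the carbon with the methyl and methylthio groups, and C9. The lactone bridge joins C7 to C9 through C6 and O4. Two bonds break, C7-C6 and C9-O4. On the right of the arrow, C7-C3 rises to a double bond and C1-C9 rises to a double bond, while C3-C1 drops to a single bond. O4-C6 gains double-bond character in the departing carbon dioxide.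

Which of the two breaking bonds should stretch further? The forecaster reasoned that a C7-C6 bond loosening ahead of C9-O4 would leave partial negative character on C7. It reasoned that the alkene between C1 and C3 would relay this character into the ester carbonyl. It thought that O4 would carry partial negative charge in a departing unit still tethered through C9. The forecaster judged that polarization well suited to the substituents. The forecaster expected C7-C6 to be the longer bond at the transition state, with C9-O4 somewhat shorter. The forecaster reasoned that the conjugated diene would supply the driving force, and it inferred the height of the barrier from that. The forecaster expected both bonds to be stretched and still partly in place, with a central transition state.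

Now we turn to the calculation, beginning with the energies. Barriers are counted from the reactant at its lowest located minimum; unless something else is named they are given in electronic energy, in the gas phase, at ωB97M-V/def2-TZVP//B3LYP-D3(BJ)/def2-SVP. Across the arrow the calculation finds a reaction energy in electronic energy between the separate, relaxed molecules of the two sides at ωB97M-V/def2-TZVP//B3LYP-D3(BJ)/def2-SVP in the gas phase that comes to -2.1 kcal/mol. How high is the climb to the saddle point? Keeping the structures of the saddle point and of the minima on both sides as B3LYP-D3(BJ)/def2-SVP gave them, the barrier in electronic energy above the reactant at its lowest located minimum in the gas phase is 31.0 kcal/mol at B3LYP-D3(BJ)/def2-SVP, 38.0 kcal/mol at M06-2X/def2-TZVP, 36.0 kcal/mol at PBE0-D3(BJ)/def2-SVP, 35.4 kcal/mol at ωB97X-D/def2-TZVP and 37.6 kcal/mol at ωB97M-V/def2-TZVP. The blind forecast of 33.0 kcal/mol for the barrier in electronic energy above the reactant at its lowest located minimum at ωB97M-V/def2-TZVP//B3LYP-D3(BJ)/def2-SVP in the gas phase came out 4.6 kcal/mol too low.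

Next comes the geometry of that saddle point, one breaking bond at a time. The optimised structure has a C7-C6 distance of 1.77 Å at the transition state, against a C7-C6 distance of 1.53 Å at the reactant end of the path. The blind forecast of 2.25 Å for C7-C6 at the transition state came out 0.48 Å too long. For the other breaking bond the same structure has a C9-O4 distance of 2.19 Å, against a C9-O4 distance of 1.45 Å at the reactant end of the path. The blind forecast of 2.05 Å for C9-O4 at the transition state came out 0.14 Å too short, which counts as a hit. The forecast that C7-C6 would be the longer breaking bond does not hold: C9-O4 is the longer one.

We need one more scale on the board: bond orders are Wiberg bond orders in the IAO basis and charges are IAO charges, at B3LYP-D3(BJ)/def2-SVP. For the breaking bonds we read C7-C6 with a bond order of 0.61 at the transition state and C9-O4 with a bond order of 0.26. Around the ring we read C7-C3 with a bond order of 1.26, C1-C9 with a bond order of 1.32 and C3-C1 with a bond order of 1.42. In the departing unit stands O4-C6 with a bond order of 1.49. C7-C6 stands at 35% of its change in bond order, and C9-O4 stands at 71% of its change in bond order. On average the two breaking bonds stand at 53% of their change in bond order. As for the look of the saddle region, the blind forecast that the transition state would be central holds: this is a central transition state.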